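What does the step `C[N+:2](C)([O-:4])[CH2:9]/[CH:5]=[CH:3]/c1ccccn1>>C[N:2](C)[O:4][C@H:3](c1ccccn1)[CH:5]=[CH2:9]` make and break, and what does the calculation give for its two sides?

C3-O4 has to form and C9-N2 has to break. The step drawn here, read from left to right, is a [2,3]-Meisenheimer rearrangement of an allylic amine oxide.

The reactant `C[N+:2](C)([O-:4])[CH2:9]/[CH:5]=[CH:3]/c1ccccn1` is a tertiary amine oxide, neutral overall: N2, which carries two methyl groups, bears a formal positive charge, and O4, bonded to it, bears a formal negative charge. From N2 a chain of three carbons runs through the methylene carbon C9 to C5 and then C3, with a trans double bond drawn between C5 and C3. C3 carries a pyridine ring, attached through the ring carbon next to the ring nitrogen. The product `[CH2:9]=[CH:5][C@H:3]([O:4][N:2](C)C)c1ccccn1` is an isomer of the reactant, a hydroxylamine ether with zero formal charge on N2 and on O4, in which O4 links N2 to C3. The new C3-O4 bond puts the oxygen on the carbon that bears the pyridine ring. With C9-N2 lost, C9 is the methylene end of a terminal vinyl group, at the far end of the chain from the oxygen. C5-C9 rises to a double bond, and C3-C5 drops to a single bond. C3 is a stereocentre in the product, drawn as one enantiomer.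

Throughout this class one molecule becomes another; geometries, harmonic frequencies and energies are all computed at B3LYP-D3(BJ)/def2-SVP in the gas phase; for both reaction energies the reactant side's energy is taken off the product side's: a difference between the reactant and the product, each at its lowest located minimum; free energies are for ideal gases at 298.15 K, each species at 1 atm; the entropy term of a correction is minus that temperature times the change of entropy, so a loss of entropy gives it a plus sign. This step has an electronic reaction energy of -12.0 kcal/mol; in free energy it stands at -13.7 kcal/mol: a correction of -1.7 kcal/mol. The entropy term alone comes to -1.1 kcal/mol: as many molecules leave as entered, and what changes is mostly vibration; the remaining -0.6 kcal/mol of the correction comes from zero-point energy and thermal enthalpy. Whatever the class, over 17,607 computed steps in which one molecule becomes another, the largest with 26 non-hydrogen atoms, +0.1 kcal/mol is the median correction, and from -1.6 kcal/mol to +3.1 kcal/mol lie four in five; without a class to go by, the rule by the count of molecules gives the estimate: the electronic reaction energy itself, with a margin of 3.0 kcal/mol. Among 91 counted steps of this class the median correction is -1.8 kcal/mol; -2.5 kcal/mol to -1.0 kcal/mol holds four in five; the step told here stands inside that range. With the class known, take 1.8 kcal/mol off a further step's electronic reaction energy to get the one in free energy, with a margin of 0.8 kcal/mol, that range's farthest reach from its median, which covers at least four in five of the counted steps; it is the correction's spread that the margin measures: how accurate the reaction energy is at this level is another matter. Worked on this step, the rule by the count of molecules keeps -12.0 kcal/mol; the calculation has -13.7 kcal/mol; the two lie 1.7 kcal/mol apart, inside the count's margin of 3.0 kcal/mol. By the class's rule the estimate is -12.0 kcal/mol less 1.8 kcal/mol, or -13.8 kcal/mol: a gap of 0.1 kcal/mol to the computed -13.7 kcal/mol, inside that rule's margin of 0.8 kcal/mol; the nearer estimate is the class's.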